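Looking at `C[CH:7]1[CH2:3][C:4](=O)C(=O)N[CH2:8]1`, the forecaster thought at once of an alkene being pushed out of a saturated six-membered ring. The drawn structures leave little choice about the bookkeeping. C7, C3 and the methyl group leave as `C[CH:7]=[CH2:3]`. What remains is `O=C1N[CH2:8][C:4]1=O`, a four-membered ring. In it the methylene carbon C8, which sits next to the nitrogen, is joined directly to the ketone carbon C4. To get there C7-C8 breaks, C3-C4 breaks, C8-C4 forms, and C7-C3 rises to a double bond.

The forecaster reasoned that such a ring contraction would lack the easy cyclic flow of electrons of the usual thermal fragmentations. It argued that the new bond would have to close between two atoms that start across the ring from each other while both give up their old partners. The growing double bond and the neighbouring carbonyl group on C4 were expected to help somewhat. The forecaster judged that the small ring product would be costly to make and that the transition state should therefore look like the products. On these grounds it expected a very high barrier. Both breaking bonds should be stretched a long way at the saddle point, in the forecaster's view. It thought that C3-C4 would be the longer of the two, because C4 would have to swing over toward C8 and pull hardest on its bond to C3.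

Now to the optimised structures, beginning with the geometry. The reacting atoms form a ring of four atoms at the saddle point, and the vibration that carries the molecule over it has a single imaginary frequency of 749i cm-1. The ring bond next to nitrogen starts out as C7-C8 at 1.53 Å at the reactant end of the path. The saddle point has C7-C8 at 2.50 Å at the transition state. The forecast of 2.20 Å for C7-C8 was 0.30 Å too short. The bond at the ketone carbon begins as C3-C4 at 1.52 Å at the reactant end of the path, and the calculation finds C3-C4 at 1.77 Å at the transition state. For this bond, the forecast of 2.35 Å for C3-C4 was 0.58 Å too long. Set side by side, C7-C8 at the transition state, 2.50 Å, is longer than C3-C4, 1.77 Å. The closing bond appears as C8-C4 at 1.97 Å at the transition state, on its way to C8-C4 at 1.56 Å at the product end of the path.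

Lengths alone do not tell how much bonding is left. A word on terms: by bond order is meant the Wiberg bond order in the IAO basis, by charge the IAO charge, at B3LYP-D3(BJ)/def2-SVP. Counted this way, C7-C8 has covered 81% of the way to its product bond order at the transition state, while C3-C4 has covered 40% of the way to its product bond order. For the new bond, C8-C4 has covered 54% of the way to its product bond order. The alkene in the making shows C7-C3 with a bond order of 1.29. As for the sequence of the two breaking bonds, along the path C3-C4 lags behind C7-C8, and the path runs in one stage. Over all of them, the three forming and breaking bonds have made 58% of their change in bond order on average at the transition state. On where the saddle point lies between the two ends: the blind forecast that the transition state would be late does not hold: the transition state is central.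

That leaves the question of how high the climb is. The convention for the energies comes in here: barriers are counted from the minimum at the reactant end of the path; unless something else is named they are given in electronic energy, in the gas phase, at ωB97M-V/def2-TZVP//B3LYP-D3(BJ)/def2-SVP. The two ends of the path are separated by a 41.8 kcal/mol reaction energy in electronic energy between the minima at the two ends of the path at ωB97M-V/def2-TZVP//B3LYP-D3(BJ)/def2-SVP in the gas phase. The functional used for the geometries itself gives a barrier of 91.3 kcal/mol in electronic energy above the minimum at the reactant end of the path at B3LYP-D3(BJ)/def2-SVP in the gas phase. A second functional in the bigger basis yields a barrier of 94.6 kcal/mol in electronic energy above the minimum at the reactant end of the path at M06-2X/def2-TZVP//B3LYP-D3(BJ)/def2-SVP in the gas phase. The reference value of this account is a barrier of 94.9 kcal/mol in electronic energy above the minimum at the reactant end of the path at ωB97M-V/def2-TZVP//B3LYP-D3(BJ)/def2-SVP in the gas phase. Against that value, the blind forecast of 92.0 kcal/mol for the barrier in electronic energy above the minimum at the reactant end of the path at ωB97M-V/def2-TZVP//B3LYP-D3(BJ)/def2-SVP in the gas phase was 2.9 kcal/mol too low.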